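`CC(=O)O[C@@H]1OC(=O)[C@](Cc2ccccc2)([C:6](C)=[O:2])[C@@H]1C.[IrH+:1]<-1<-2<-3<-4<-5([O:5]CC[NH:4]1C)<-[c]1(C)[c]2([c]3([c]5([c-]41C)C)C)C>>CC(=O)O[C@@H]1OC(=O)[C@](Cc2ccccc2)([C@H:6](C)[OH:2])[C@@H]1C.[Ir+:1]<-1<-2<-3<-45(<-[c]6(C)[c]1([c-]4([c]2([c]36C)C)C)C)[O:5]CC[N:4]5C`. You ask what this pair does and what it costs. Take the drawing from its acetate end. The acetate sits on a carbon of a lactone ring; further round, past the ring oxygen and the lactone carbonyl, a quaternary carbon bears a benzyl group and the acetyl group of C6 and O2, and the last ring carbon bears a methyl group. Cross to the second molecule and begin at N4, which holds a methyl group and H4; an ethylene chain leads from N4 to O5, and both N4 and O5 sit on Ir1, which also holds H1. In the starting complex Ir1 carries pentamethylcyclopentadienyl and an amino alkoxide. The charges drawn on the metal and on its ring cancel, and the complex is neutral. As drawn, the step is a transfer of two hydrogens, one from iridium and one from nitrogen, to a carbonyl group. In the drawing C6-H1 and O2-H4 form, and Ir1-H1 and N4-H4 break. Behind both geometries and energies stands OrbMol v2 (a neural network potential). The two molecules form one complex at the start and at the end.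

The forecaster saw the structures, the type of step, the method and a remark on the start, but no number. The forecaster read the metal as a saturated hydride and pictured a concerted outer-sphere transfer, with the ketone staying off iridium, H1 going to C6 as a hydride and H4 going from N4 to O2 as a proton. The electron-rich ring and the alkoxide were taken to make the hydride a strong donor, coordination to acidify N4-H4, and the lactone on the neighbouring quaternary carbon to activate C6. Against that, the forecaster weighed the benzyl-bearing quaternary carbon and the bulky methylated ring, which hindered approach. The start was taken for a hydrogen-bonded complex between N4-H4 and O2, its stabilisation paid back only in part, and the forecaster settled on a modest barrier with hydride transfer leading and the proton lagging. The end, an alcohol beside an unsaturated iridium amido alkoxide, was judged mildly uphill, the lost hydride offset by nitrogen and oxygen donation into the vacant site, the new carbon-hydrogen bond and hydrogen bonding from the alcohol. A mildly uphill step pointed the forecaster to a somewhat late saddle point.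

Now follow the hydride through the calculation. At the start Ir1-H1 is 1.59 Å, at the transition state 1.94 Å, and at the saddle point C6-H1 is 1.25 Å, at the end 1.10 Å. On Ir1-H1 at the saddle point the forecaster said 1.74 Å, which is 0.20 Å too short, and the forecast of 1.50 Å for C6-H1 at the saddle point proved 0.25 Å too long. The hydride still bridges metal and carbon at the transition state, nearer to carbon, while the proton is on the move. Then take the proton. N4-H4 is 1.02 Å at the start and 1.09 Å at the saddle, and O2-H4 is 0.98 Å at the end. The saddle-point length of O2-H4 is left out, as the method fixes it less well. At the transition state the angle Ir1-H1-C6 comes to 150°, and at the transition state the angle N4-H4-O2 comes to 168°. O2-C6 comes to 1.31 Å at the saddle, against 1.21 Å at the start and 1.41 Å at the end. Around the metal, Ir1-N4 goes from 2.16 Å through 2.12 Å at the saddle to 1.97 Å, and Ir1-O5 moves from 2.07 Å at the start to 2.02 Å at the saddle and to 1.97 Å at the end. OrbMol v2 approximates ωB97M-V/def2-TZVPD; a small network trained at this level on similar steps corrected its electronic energies. Electronic energies contain no zero-point energy, while a hydrogen moves in this step. Counting starts at the first minimum, in gas-phase electronic energy. The path climbs to a saddle point 13.9 kcal/mol above the start. One arrangement and conformer of the partners was followed, and a lower one may exist. For the barrier the forecast was 10.0 kcal/mol, 3.9 kcal/mol too low. The end lies 2.1 kcal/mol below the start. That end faces a return barrier of 16.0 kcal/mol. The guess for the end minus the start, 4.0 kcal/mol, was 6.1 kcal/mol too high.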